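Here is the drawing on our board, colleagues: `C[Si](C)(C)O[C:7]1=[CH:8][C:2](=[O:1])[C:5](=[O:9])[N:3]1C>>C[Si](C)(C)O/[C:7](=[N:3]\C)[CH:8]=[C:2]=[O:1].[C-:5]#[O+:9]`. The forecaster pictured C5 leaving with O9 and the other four ring atoms unfolding into an open chain. The step drawn here, read from left to right, is a loss of carbon monoxide from a pyrrole-2,3-dione to an imidoylketene.

Let us read the left side slowly. We have a ring of five atoms: N3, C5, C2, C8 and C7. N3 carries a methyl group, C7 carries the trimethylsilyloxy group, and the carbonyl oxygens O9 and O1 stand on C5 and C2. Two bonds break, N3-C5 and C5-C2. On the right side C5 and O9 are carbon monoxide, and the open chain keeps N3, C7, C8, C2 and O1. In that chain N3-C7 rises to a double bond, C8-C7 drops to a single bond, and C2-C8 rises to a double bond, while in the carbon monoxide C5-O9 rises to a triple bond.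

Now we follow the forecaster through the two breaking bonds. The forecaster reasoned that they would behave quite differently. It argued that C5-C2 would be weak because it would join two carbonyl carbons. The forecaster pictured that bond as strongly stretched at the saddle point. It thought that N3-C5 would resist stretching because donation from the nitrogen lone pair would give it amide character. The forecaster expected that bond to be only moderately stretched at the saddle point. For the height of the climb, the forecaster reasoned that the cyclic dione would need real heating. It also assumed that releasing a small gas molecule and opening the ring should ease the cost. The forecaster concluded that the transition state would be central because one bond would be largely broken while the other would be partly broken.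

We take the nitrogen side of C5 to begin with. The optimised structure has an N3-C5 distance of 1.40 Å at the reactant end of the path and then an N3-C5 distance of 2.11 Å at the transition state. The forecast of 1.80 Å for N3-C5 is 0.31 Å shorter than the calculated value.

On the carbonyl side of C5, the structures carry a C5-C2 distance of 1.57 Å at the reactant end of the path and then a C5-C2 distance of 2.32 Å at the transition state. For this bond, the forecast of 2.15 Å for C5-C2 is 0.17 Å shorter than the calculated value.

Next we ask how high the climb is, and we fix our convention: energies are given in free energy (harmonic, 1 M) at ωB97M-V/def2-TZVP//B3LYP-D3(BJ)/def2-SVP in the gas phase, unless something else is named, and a barrier is counted from the minimum at the reactant end of the path. Across five methods, the picture on the board is this: with the saddle point and the minima on both sides kept as optimised at B3LYP-D3(BJ)/def2-SVP, the barrier in free energy (harmonic, 1 M) above the minimum at the reactant end of the path in the gas phase comes to 39.0 kcal/mol at B3LYP-D3(BJ)/def2-SVP, 38.7 kcal/mol at M06-2X/6-31G(d), 37.0 kcal/mol at M06-2X/def2-TZVP, 47.2 kcal/mol at PBE0-D3(BJ)/def2-SVP and 36.8 kcal/mol at ωB97M-V/def2-TZVP. The blind forecast of 31.0 kcal/mol for the barrier in free energy (harmonic, 1 M) above the minimum at the reactant end of the path at ωB97M-V/def2-TZVP//B3LYP-D3(BJ)/def2-SVP in the gas phase lies 5.8 kcal/mol under the calculated value.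

Now we look from one end of the path to the other, where the calculation has a reaction energy in free energy (harmonic, 1 M) between the minima at the two ends of the path at ωB97M-V/def2-TZVP//B3LYP-D3(BJ)/def2-SVP in the gas phase that comes to 20.2 kcal/mol. Then we put a continuum medium around the molecule. Going from the gas phase to the SMD (solvation model based on density) continuum model of toluene at B3LYP-D3(BJ)/def2-SVP, in electronic energy, raises the barrier, counted from the reactant at its lowest located minimum, by 5.0 kcal/mol. Going from the gas phase to the SMD (solvation model based on density) continuum model of acetonitrile at B3LYP-D3(BJ)/def2-SVP, in electronic energy, raises the barrier, counted from the reactant at its lowest located minimum, by 7.7 kcal/mol.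

What does the transition state look like? We need a convention for that too: bond orders are Wiberg bond orders in the IAO basis and charges are IAO charges, at B3LYP-D3(BJ)/def2-SVP. The two breaking bonds stand at N3-C5 with a bond order of 0.31 at the transition state and C5-C2 with a bond order of 0.22. Along the chain we write down N3-C7 with a bond order of 1.64, C2-C8 with a bond order of 1.54 and C8-C7 with a bond order of 1.10. At the two oxygen ends we have C5-O9 with a bond order of 2.33 and C2-O1 with a bond order of 2.00. For the departing carbon we set 0.38 e on C5 at the reactant end of the path beside 0.17 e on C5 at the transition state.

How far have the bonds come? Along the path the bonds change in one stage, with a synchronicity of 0.99 at the transition state. N3-C5 has made 74% of its change in bond order at the transition state, and C5-C2 has made 75% of its change in bond order. These bonds thus behave more alike than the forecaster expected. The two breaking bonds have made 75% of their change in bond order on average. As for the place of the saddle point along the path, the blind forecast that the transition state would be central does not hold: the transition state is late.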